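`C[O:8][CH2:3][C@H:2](N)[N:7](C)N`

C3-N7 and C2-O8 have to be made, and C3-O8 and C2-N7 have to be broken: what does this exchange amount to in `C[O:8][CH2:3][C@H:2](N)[N:7](C)N>>C[O:8][C@H:2](N)[CH2:3][N:7](C)N`, and what barrier does the step carry? This step is classed by the bonds that change in it: a carbon-nitrogen bond forms, a carbon-oxygen bond forms, a carbon-nitrogen bond breaks and a carbon-oxygen bond breaks; the other members are steps that start from one molecule, taken from two public data sets and computed anew, that share this pattern. The class takes in which changing bonds share an atom and leaves out all else in a structure; in size the members go up to 9 non-hydrogen atoms. The reactant is an open chain in which C2 and C3 are bonded to each other. C3 is a methylene carbon that bears O8, and O8 carries a methyl group, giving a methoxy group on C3. C2 is a stereocentre and bears one hydrogen, a primary amino group and N7. N7 carries a methyl group and a terminal amino group, joined to it by a nitrogen-nitrogen single bond. At the methylene carbon, C3-O8 breaks and C3-N7 forms; at C2, C2-N7 breaks and C2-O8 forms. At the saddle point, C2, C3, N7 and O8 make up a ring of four atoms. What is new in the product is C3-N7 and C2-O8: C2 now bears the methoxy oxygen O8 beside its amino group and hydrogen, and the methylene carbon C3 now bears N7 with its methyl and amino groups. B3LYP-D3(BJ)/def2-SVP, gas phase, for energies, geometries and harmonic frequencies alike; in this class one molecule passes through the saddle point, and both barriers count from the minimum at the reactant end of the path. Vibrations keep half a quantum each even at absolute zero: the zero-point energy; its change on the way to the saddle point goes into the barrier. With zero-point energy the barrier of this step reads 73.5 kcal/mol, in electronic energy 78.2 kcal/mol: they differ by the correction, -4.7 kcal/mol. Four in five of 104 counted steps of the class show a correction from -4.6 kcal/mol to -2.8 kcal/mol, median -4.0 kcal/mol; this step's correction lies under that range. Taking 4.0 kcal/mol off the electronic barrier of each of these steps gave the one with zero-point energy to within 1.2 kcal/mol in at least four cases in five: the margin to keep. 78.2 kcal/mol less 4.0 kcal/mol leaves 74.2 kcal/mol; computed: 73.5 kcal/mol; the gap, 0.7 kcal/mol, lies inside the margin; the margin is the longer of that range's two sides from the median, so a step beyond the end nearer the median can still lie inside it.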